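Question: in `C[B:6](C)[C@H:1]1[CH:5]=[CH:3][CH:7]=[C:2]1c1ccccc1F>>C[B:6](C)[C@@:2]1(c2ccccc2F)[CH:1]=[CH:5][CH:3]=[CH:7]1`, where B6-C2 has to be made and B6-C1 has to be broken, how high is the barrier of this step, and how does it stand among steps of its class? As drawn, from left to right, this step is a [1,5]-sigmatropic shift of a boryl group around a cyclopentadiene ring. The reactant and the product are isomers: one molecule goes in and one comes out. The reactant is a cyclopentadiene, a five-membered carbon ring that runs C1, C5, C3, C7, C2 and back to C1. Its two double bonds are C3-C5 and C2-C7. C1 is the one saturated ring carbon; it bears a hydrogen and the boron atom B6. B6 carries two methyl groups and has no formal charge. C2 bears no hydrogen; it carries a phenyl ring with a fluorine atom ortho to the bond to C2. C5, C3 and C7 each bear one hydrogen. C1 and C2 are direct neighbours in the ring, so the boron atom ends one ring position along from where it began, and it keeps both methyl groups. In the same step, C2-C7 drops to a single bond, C3-C5 drops to a single bond, C1-C5 rises to a double bond and C7-C3 rises to a double bond. In the product, C2 is the saturated ring carbon, bearing both B6 and the fluorinated phenyl ring, while C1, with its hydrogen, is a doubly bonded ring carbon. On geometries from B3LYP-D3(BJ)/def2-SVP throughout: electronic energies in the gas phase, with barriers from the reactant at its lowest located minimum. The barrier of this step: 7.6 kcal/mol at M06-2X/def2-TZVP; 7.5 kcal/mol at ωB97M-V/def2-TZVP; the move, -0.1 kcal/mol. Eight of ten of the 44 steps of its class computed alike show a move between 0.0 kcal/mol and +0.9 kcal/mol, with a median of +0.6 kcal/mol: this step lies under the lower end of that span. For a next step of this class computed alike: add the class's median to the barrier at M06-2X/def2-TZVP and allow for 0.6 kcal/mol: in eight of ten or more of these steps the sum lay that near the barrier at ωB97M-V/def2-TZVP. This step's own sum, 8.2 kcal/mol, misses its barrier at ωB97M-V/def2-TZVP by 0.7 kcal/mol: more than the allowance; taken as it is, the barrier at M06-2X/def2-TZVP misses that at ωB97M-V/def2-TZVP by 0.1 kcal/mol; this step is one of the 44 steps counted.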